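`CO[C@@H:8]1[CH2:2][C:6](C(F)(F)F)=[N:5]1>>CO/[CH:8]=[N:5]\[C:6](C(F)(F)F)=[CH2:2]`

`FC(F)(F)[C:6]1=[N:5][C@H:8](F)[CH2:2]1>>FC(F)(F)[C:6](=[CH2:2])/[N:5]=[CH:8]\F`

Each of the two reactions drawn here, read from left to right, is a four-electron ring opening of a 1-azetine.

The single change between the two structures is the group on C8: the methoxy member carries a methoxy group there, the fluoro member a fluorine atom. Each reactant is a four-membered ring of C2, C6, N5 and C8. C2 is a methylene carbon, C6 bears a trifluoromethyl group and is joined to N5 by the ring's double bond, and C8 carries one hydrogen beside the varied group. In both reactions C2-C8 breaks and the ring opens; no new bond forms between separate atoms. C2-C6 rises to a double bond, N5-C8 rises to a double bond, and C6-N5 drops to a single bond. The varied group stands directly on an atom of the breaking bond, C8, which is also an end of N5-C8; the trifluoromethyl group stands on C6, an atom outside the breaking bond. Each product is an open chain of the four former ring atoms in the sequence C2, C6, N5, C8, an azadiene with the trifluoromethyl group on C6 and the varied group at the other end, on C8.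

At 1.0 kcal/mol or less a gap counts as too close to call; the energies in both media rest on the geometries optimised in the gas phase; the barriers are given in electronic energy, all of them at B3LYP-D3(BJ)/def2-SVP; the zero of both barriers is the reactant at its lowest located minimum. In the gas phase the barrier is 33.8 kcal/mol for the methoxy member and 41.2 kcal/mol for the fluoro member; between the two lies a gap of 7.4 kcal/mol, the methoxy member being the lower. The methoxy member comes to a barrier of 33.9 kcal/mol in a conductor-like polarizable continuum model of toluene, the fluoro member to one of 41.7 kcal/mol; the gap is 7.8 kcal/mol, and the lower barrier is the methoxy member's. Between the gas phase and the conductor-like model of toluene the two barriers move by +0.1 kcal/mol (the methoxy member) and +0.5 kcal/mol (the fluoro member); the gap between the two, counted as the fluoro member's barrier less the methoxy member's, changes from +7.4 kcal/mol to +7.8 kcal/mol, by 0.4 kcal/mol. For the 399 pairs counted in this class, which 336 reactions make up, by size, the median move is 0.2 kcal/mol for a barrier and 0.2 kcal/mol for a gap, and eight gaps of ten move by 0.5 kcal/mol or less; 266 of the pairs have a gap that is called in the gas phase: in the conductor-like model of toluene the order is kept in 256 of these, turned round in none and too close to call in 10; the count takes in this pair too. As for a further pair of this class, the gap in the conductor-like model of toluene is estimated as the gap in the gas phase, plus or minus 0.5 kcal/mol in eight cases of ten; a barrier's own median move, 0.2 kcal/mol, does not exceed a gap's 0.2 kcal/mol; these numbers are on the change of medium alone, not on how true the continuum model is. The gap of this pair moves by 0.4 kcal/mol, which lies within the 0.5 kcal/mol that covers eight cases of ten; the methoxy member has the lower barrier in the gas phase and in the conductor-like model of toluene alike: the order holds.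

How often such an estimate holds was counted on some computed cases of the class; for further cases it may hold less often.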